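In `C[C@@:5]1(c2ccoc2)[CH:8]=[CH:3][C:1]1=O`, C5 carries a methyl group and a furan ring, C1 carries the ketone oxygen, and C3 and C8 carry one hydrogen each. Across the arrow stands `C/[C:5](c1ccoc1)=[CH:8]\[CH:3]=[C:1]=O`. The step drawn here, read from left to right, is an electrocyclic ring opening of a cyclobutenone to a vinylketene.

The molecule on the left holds a four-membered ring with one carbon-carbon double bond and a ketone in it. C1 is bonded to both C3 and C5, C3 is double-bonded to C8, and C8 is bonded to C5. The molecule on the right is an open chain of these four carbons, with C5 at one end and the oxygen on C1 at the other. C1-C5 breaks, and no new bond joins two atoms that were unbonded on the left. C3-C8 drops to a single bond. C8-C5 rises to a double bond. C1-C3 rises to a double bond, which leaves C1 with two double bonds, one to C3 and one to oxygen. C5 is a stereocentre on the left, drawn with one configuration, and is an alkene carbon on the right. The drawing fixes the geometry of C8-C5, with the methyl group on the same side as C3 and the furan ring on the same side as the hydrogen on C8.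

Each reaction energy is taken between the reactant and the product, each at its lowest located minimum; the geometries come from B3LYP-D3(BJ)/def2-SVP and stay the same at both levels; the comparison is of electronic energies in the gas phase. This step's reaction energy is -10.3 kcal/mol at B3LYP-D3(BJ)/def2-SVP and -5.6 kcal/mol at ωB97M-V/def2-TZVP; the shift is +4.7 kcal/mol. In this class, with 919 steps counted, the shift has its median at +2.6 kcal/mol; +1.2 kcal/mol to +4.1 kcal/mol holds eight of ten; this step, one of those counted, lies over that span. As to a further step of the class, the reaction energy at ωB97M-V/def2-TZVP is estimated as the one at B3LYP-D3(BJ)/def2-SVP plus 2.6 kcal/mol, with a margin of 1.5 kcal/mol (how far the span above reaches from its median); the margin is on the shift between the two levels alone, not on how accurate either level is. For this step the rule yields -10.3 kcal/mol plus 2.6 kcal/mol, that is -7.7 kcal/mol; the calculation at ωB97M-V/def2-TZVP has -5.6 kcal/mol, 2.1 kcal/mol away, outside the margin.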